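Start with the six-membered ring of `O=[C:8]1[CH2:9][CH:5]=[C:1](c2ncco2)[C@H:3](c2ccccc2)[O:7]1`: which groups sit on it? C3 carries one hydrogen and a phenyl group, and it is bonded to the ring oxygen O7. Its neighbour C1 carries an oxazole ring, attached through the carbon that stands between the nitrogen and the oxygen of that ring. C1 is doubly bonded to C5, which bears one hydrogen. C5 is bonded to the methylene carbon C9, and C9 is bonded to the carbonyl carbon C8. C8 is bonded to O7 as well, so you are looking at a cyclic ester with one carbon-carbon double bond in its ring.

Now write the reaction out: `O=[C:8]1[CH2:9][CH:5]=[C:1](c2ncco2)[C@H:3](c2ccccc2)[O:7]1>>O=[C:8]=[O:7].c1ccc(/[CH:3]=[C:1](/c2ncco2)[CH:5]=[CH2:9])cc1`. What has to change? Go round the ring and you find that all six of its bonds are involved. C9-C8 breaks and C3-O7 breaks, so two single bonds of the ring are lost. O7-C8 rises to a double bond. C8 keeps its carbonyl oxygen, and that oxygen and O7 are the two oxygens of the carbon dioxide that leaves, `O=C=O`. In the remaining carbon chain, C9-C5 rises to a double bond, C1-C3 rises to a double bond, and C5-C1 drops to a single bond. What stays behind is the diene `[CH2:9]=[CH:5]/[C:1](=[CH:3]\c1ccccc1)c1ncco1`, with the phenyl group on C3, the oxazole ring on C1 and a methylene end at C9. Does any hydrogen move? None does: C3 and C5 hold one each and C9 holds two on both sides of the arrow. The phenyl group and the oxazole ring carry none of the changing bonds.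

How high is the saddle point of this step?

No structure was relaxed in a solvent: each number there rests on single points at the gas-phase geometries and is set against the gas phase; energies are electronic, at B3LYP-D3(BJ)/def2-SVP, the barrier counted from the minimum at the reactant end of the path; 0.5 kcal/mol or less counts as about the same. The calculation gives this step a barrier of 38.2 kcal/mol in the gas phase. In the conductor-like model acetonitrile lowers the barrier by 1.8 kcal/mol and toluene lowers it by 0.9 kcal/mol. In SMD acetonitrile lowers the barrier by 1.1 kcal/mol and toluene lowers it by 0.5 kcal/mol: the second counts as about the same as in the gas phase. The two continuum models part most for acetonitrile: SMD gives a barrier 0.7 kcal/mol higher than the conductor-like model. Charges are IAO charges. The labelled atoms are the six ring atoms as drawn, C1, C3, C5, C8, C9 and O7, and at them C9-C8 and C3-O7 break, C9-C5, C1-C3 and O7-C8 rise to double bonds, and C5-C1 drops to a single bond. At the transition state the labelled atoms bear about as much charge, signs aside, as at the reactant end of the path. Of every 100 steps computed alike whose labelled atoms bear about as much charge, signs aside, at the transition state, acetonitrile in the conductor-like model lowers the barrier in 51, leaves it about the same in 33 and raises it in 16: this step is one of the 51 with the lower barrier; in SMD acetonitrile lowers this step's barrier. This step's gas-phase barrier is better taken from ωB97M-V/def2-TZVP, which on the same geometries gives 45.8 kcal/mol.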